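In the reactant `C[O:1][C:8]1(O)NO[C:5](=O)[O:6]1`, C8 carries four singly bonded neighbours: O1, which bears a methyl group; the oxygen of a hydroxyl group; a ring nitrogen with one hydrogen on it; and the ring oxygen O6. C5 is the carbonyl carbon of the same ring. Besides its carbonyl oxygen, it holds O6 and a second ring oxygen, and that second oxygen is bonded to the nitrogen. The ring is five-membered, running from C8 through the nitrogen and the second ring oxygen to C5, and back through O6 to C8. O6 thus bridges the two carbon atoms, while O1 stands outside the ring on C8. All atoms are formally neutral. The step as drawn is `C[O:1][C:8]1(O)NO[C:5](=O)[O:6]1>>C[O:1][C:5](=O)ON[C:8](O)=[O:6]`. Steps of two public data sets, computed anew, with the same pattern of forming, breaking and order-changing bonds between the same elements make up its class.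

The methoxy oxygen O1 exchanges one carbon partner for the other: C8-O1 breaks and C5-O1 forms, and the methyl group stays on O1. C5-O6 breaks, which opens the ring, and C8-O6 rises to a double bond. At the saddle point, the reacting atoms C5, O1, C8 and O6 form a ring of four atoms. The hydroxyl group on C8, the carbonyl oxygen on C5 and the hydrogen on nitrogen stay where they are drawn, and the chain from C8 through the nitrogen and the second ring oxygen to C5 stays intact. The product is an open chain in which C5 bears the methoxy group, and C8 bears a hydroxyl group and the doubly bonded O6 beside the nitrogen.

On geometries from B3LYP-D3(BJ)/def2-SVP throughout: electronic energies in the gas phase, with barriers from the minimum at the reactant end of the path. The barrier of this step: 55.9 kcal/mol at B3LYP/def2-SVP; 55.1 kcal/mol at B3LYP-D3(BJ)/def2-SVP; the move, -0.8 kcal/mol. Of its class 112 steps are computed alike: for them that move has a median of -0.7 kcal/mol, and eight of ten lie between -1.5 kcal/mol and -0.1 kcal/mol: this step lies inside that span. The barrier at B3LYP/def2-SVP with the class's median added came within 0.8 kcal/mol of the barrier at B3LYP-D3(BJ)/def2-SVP in eight of ten or more of these steps: allow for as much on a next step of the class. For this step too the sum came within the allowance: 55.2 kcal/mol, 0.1 kcal/mol from its barrier at B3LYP-D3(BJ)/def2-SVP; taken as it is, the barrier at B3LYP/def2-SVP misses that at B3LYP-D3(BJ)/def2-SVP by 0.8 kcal/mol; this step is itself among the 112 steps counted.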